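Exam question: for the step `FC(F)(F)[C:5](=[CH2:6])/[CH:9]=[C:4](/C(F)(F)F)[CH3:2]>>FC(F)(F)/[C:5]([CH3:6])=[CH:9]/[C:4](C(F)(F)F)=[CH2:2]`, how high is the barrier, how long are the two bonds to H2 at the transition state, and where along the path does that transition state stand?

The forecaster reasoned that the two ends of the chain carried the same substituents. It reasoned that reactant and product would then be one compound. The forecaster concluded that the transition state would be central, with H2 equally distant from C2 and C6. For the barrier, the forecaster reasoned from the intrinsic barrier of pericyclic hydrogen shifts in simple dienes. The trifluoromethyl groups were expected to stiffen the pi system slightly and to offer no polarization that would ease the hydrogen transfer. The forecaster judged that the reactant would favour a more open conformer, and that part of the barrier would be spent on reaching the reactive arrangement. The free-energy barrier should exceed the electronic one because the cyclic transition state would lose rotational freedom. For the lengths, the forecaster reasoned that H2 would be shared evenly between C2 and C6. Both H2-C2 and H2-C6 should therefore be stretched beyond a normal carbon-hydrogen bond, yet both should stay within bonding range.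

The step drawn here, read from left to right, is a [1,5]-sigmatropic hydrogen shift.

The molecules on the two sides of this step are the same, though atoms have changed places: the step is degenerate.

In `FC(F)(F)[C:5](=[CH2:6])/[CH:9]=[C:4](/C(F)(F)F)[CH3:2]`, C2 is the methyl carbon on C4, C6 is the methylene end on C5, and C9 joins C4 to C5. H2-C2 breaks and H2-C6 forms, while C2-C4 and C9-C5 each rise to a double bond and C4-C9 and C5-C6 each drop to a single bond.

For the energies, here the level is ωB97M-V/def2-TZVP//B3LYP-D3(BJ)/def2-SVP in the gas phase, energies are told in free energy (harmonic, 1 atm) and a barrier is measured from the minimum at the reactant end of the path, save where something else is named. The path runs in one stage, and the saddle point has a single imaginary frequency of 1612i cm-1. The overall energy change comes next: the two sides of the step differ by a 0.1 kcal/mol reaction energy at ωB97M-V/def2-TZVP//B3LYP-D3(BJ)/def2-SVP in the gas phase, in free energy (harmonic, 1 atm), between the minima at the two ends of the path. On the medium, at B3LYP-D3(BJ)/def2-SVP, in electronic energy, the SMD (solvation model based on density) continuum model of acetonitrile in place of the gas phase moves the barrier, counted from the reactant at its lowest located minimum, by 0.8 kcal/mol: the two values count as about the same. Now the climb itself. With the saddle point and the minima on both sides kept as optimised at B3LYP-D3(BJ)/def2-SVP, the barrier in free energy (harmonic, 1 atm) above the minimum at the reactant end of the path in the gas phase comes to 32.4 kcal/mol at B3LYP-D3(BJ)/def2-SVP, 36.3 kcal/mol at M06-2X/6-31G(d), 31.4 kcal/mol at PBE0-D3(BJ)/def2-TZVP, 35.9 kcal/mol at ωB97X-D/6-311+G(d,p) and 36.7 kcal/mol at ωB97M-V/def2-TZVP. The blind forecast of 39.0 kcal/mol for the barrier in free energy (harmonic, 1 atm) above the minimum at the reactant end of the path at ωB97M-V/def2-TZVP//B3LYP-D3(BJ)/def2-SVP in the gas phase turned out 2.3 kcal/mol too high.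

The migrating hydrogen is the next concern. On the donor side the path starts from an H2-C2 distance of 1.10 Å at the reactant end of the path. The optimised saddle point has an H2-C2 distance of 1.42 Å at the transition state. The forecast of 1.46 Å for H2-C2 turned out 0.04 Å too long, which counts as a hit. Toward C6, the same structure has an H2-C6 distance of 1.42 Å. The forecast of 1.46 Å for H2-C6 turned out 0.04 Å too long, which counts as a hit. H2-C6 at the transition state, 1.42 Å, and H2-C2, 1.42 Å, are about the same. The path ends with an H2-C6 distance of 1.10 Å at the product end of the path.

Two further measures come in here: the bond orders are of Wiberg's kind, in the IAO basis and the charges are IAO charges, at B3LYP-D3(BJ)/def2-SVP. Around the migrating hydrogen, the saddle point carries an H2-C2 bond order of 0.46 at the transition state and an H2-C6 bond order of 0.46. At the outer carbon-carbon links it carries a C2-C4 bond order of 1.35 and a C5-C6 bond order of 1.35. The two links to C9 stand at a C9-C5 bond order of 1.43 and a C4-C9 bond order of 1.43. The two carbon ends begin as C2 with a charge of -0.40 e at the reactant end of the path and C6 with a charge of -0.25 e. The saddle point then has C2 with a charge of -0.32 e at the transition state and C6 with a charge of -0.32 e.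

The motion across the saddle point comes next: of the stretching of the two forming and breaking bonds in the imaginary mode, H2-C2 makes up 50%. As for progress along the path, H2-C2 stands at 51% of its change in bond order at the transition state, and H2-C6 stands at 49% of its change in bond order. The two forming and breaking bonds have made 50% of their change in bond order on average. The blind forecast that the transition state would be central holds: this is a central transition state.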